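Student: In `C=CCSC(=C)C`, how does the allyl group get from sulfur to carbon, and what does the trip cost?

Start with what is drawn. With labels the reactant is `C[C:4]([S:2][CH2:3][CH:8]=[CH2:7])=[CH2:1]`. The sulfur S2 sits between two carbon chains. On one side it is bonded to C4, which bears a methyl group and a double bond to the methylene end C1. On the other side it is bonded to the methylene C3, which is linked to C8, and C8 is doubly bonded to the methylene end C7. In the product `C[C:4](=[S:2])[CH2:1][CH2:7][CH:8]=[CH2:3]` the chain is joined differently. C1-C7 forms, and S2-C3 breaks. C4-S2 rises to a double bond, and so does C3-C8. C1-C4 drops to a single bond, and so does C8-C7. The six reacting atoms C1, C4, S2, C3, C8 and C7 make up a ring at the transition state, and its shape is a chair.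

What would one expect from the structures alone? A forecaster who saw no number reasoned that sulfur makes a long, weak bond to carbon, so that the bond to the allyl group should stretch easily. It reasoned that the methyl group on C4 should help C1 to reach for C7, and it expected a barrier below those of the all-carbon and oxygen relatives. On timing, the forecaster thought that the weak S2-C3 would change before C1-C7. The forecaster judged the product to be only moderately more stable than the reactant, so the transition state should be central. It pictured a single barrier with no intermediate, so the path should run in one stage.

Now follow the path itself. Two conventions come beforehand: unless something else is named, an energy here is an electronic energy at B3LYP-D3(BJ)/def2-SVP in the gas phase, and a barrier is counted from the minimum at the reactant end of the path, and charges are IAO charges and bond orders are Wiberg bond orders in the IAO basis.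

The place to look at is the top of the climb, where both changing bonds of the chair are stretched between their two states: 48% into the stretch of the path in which the bonds change, the electronic energy at B3LYP-D3(BJ)/def2-SVP in the gas phase stands at 19.5 kcal/mol above the minimum at the reactant end of the path; C1-C7 is 2.14 Å long (bond order 0.42), S2-C3 is 2.34 Å long (0.46). As for its position, the transition state lies at 48% of the stretch of the path in which the bonds change. The climb itself comes out as a barrier of 19.5 kcal/mol in electronic energy above the minimum at the reactant end of the path at B3LYP-D3(BJ)/def2-SVP in the gas phase. On the same geometries a second method yields a barrier of 26.1 kcal/mol in electronic energy above the minimum at the reactant end of the path at ωB97M-V/def2-TZVP//B3LYP-D3(BJ)/def2-SVP in the gas phase. Regarding the height, the blind forecast of 25.0 kcal/mol for the barrier in electronic energy above the minimum at the reactant end of the path at B3LYP-D3(BJ)/def2-SVP in the gas phase came out 5.5 kcal/mol too high.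

How are the two bonds timed against each other? S2-C3 reaches half of its change at 47% of the stretch of the path in which the bonds change, and C1-C7 reaches half of its change at 52% of that stretch. On the sequence: the blind forecast that S2-C3 would change before C1-C7 along the path has the numbers leaning for it: they put S2-C3 ahead, though not by enough on every measure for a firm call. The forecast that the transition state would be central holds: judged by how far the bond changes have come, the transition state is central.

Next look at the product end, where C7 sits on C1 and the sulfur keeps only C4: 96% into the stretch of the path in which the bonds change, the electronic energy at B3LYP-D3(BJ)/def2-SVP in the gas phase stands at 0.9 kcal/mol above the minimum at the reactant end of the path; C1-C7 is 1.58 Å long (bond order 0.93), S2-C3 is 2.84 Å long (0.06). For the course of the whole path, the blind forecast that the path would run in one stage holds: along the path the bonds change in one stage.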